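I begin where the forecaster began. It could see the structures, the bonds that change, the level and the medium. It could see no number from the calculation. I take the same drawing: `CC[n:9]1[n:5][c:4](C(C)(C)C)[o:8][c:1]1=O>>CC[N-:9][N+:5]#[C:4]C(C)(C)C.O=[C:1]=[O:8]`. As drawn, from left to right, this step is a loss of carbon dioxide from a 1,3,4-oxadiazol-2(3H)-one to a nitrile imine.

I read the ring atom by atom. It has five members: C1, N9, N5, C4 and O8. C1 carries a carbonyl oxygen. N9 carries an ethyl group. C4 carries a tert-butyl group. Two ring bonds break, C4-O8 and N9-C1. C1 departs with O8 and its carbonyl oxygen as carbon dioxide. The other fragment is drawn with a triple bond between N5 and C4, a formal positive charge on N5 and a formal negative charge on N9. That much is settled by the drawing alone.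

Now I retell the forecast, one strand at a time. The forecaster reasoned that losing the stabilised ring for a reactive dipole would be strongly uphill in electronic energy. The forecaster reasoned that a step like this would need strong heating, and it inferred its barrier from that.

Next come the two bonds. The forecaster reasoned that breaking C4-O8 would build positive character at C4. The forecaster expected the N5 lone pair and the tert-butyl group to support that character. C4-O8 should therefore be further along at the transition state. The forecaster thought that N9-C1 would lag somewhat, since N9 seemed already partly amide-like. Both bonds should be clearly stretched at that point.

One strand remains. The forecaster reasoned that an uphill step would have a transition state resembling the products, so it expected a late one.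

I turn to the calculation and take one item at a time. I fix the convention before any energy: energies are given in electronic energy at PBE0-D3(BJ)/def2-SVP//B3LYP-D3(BJ)/def2-SVP in the gas phase and a barrier is counted from the minimum at the reactant end of the path, unless something else is named. The step carries a 52.1 kcal/mol reaction energy in electronic energy between the minima at the two ends of the path at PBE0-D3(BJ)/def2-SVP//B3LYP-D3(BJ)/def2-SVP in the gas phase. The transition state has a single imaginary frequency of 159i cm-1. The path has a single stage. Now the height of the climb. The calculation puts it at a barrier of 59.3 kcal/mol in electronic energy above the minimum at the reactant end of the path at PBE0-D3(BJ)/def2-SVP//B3LYP-D3(BJ)/def2-SVP in the gas phase. The blind forecast of 38.0 kcal/mol for the barrier in electronic energy above the minimum at the reactant end of the path at PBE0-D3(BJ)/def2-SVP//B3LYP-D3(BJ)/def2-SVP in the gas phase turned out 21.3 kcal/mol too low.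

I move on to the geometry, beginning with the carbon-oxygen bond. The optimised structures have C4-O8 at 1.36 Å at the reactant end of the path and C4-O8 at 2.56 Å at the transition state. The forecast of 2.05 Å for C4-O8 turned out 0.51 Å too short.

Then the nitrogen-carbon bond. Here I find N9-C1 at 1.37 Å at the reactant end of the path and N9-C1 at 1.67 Å at the transition state. The forecast of 1.85 Å for N9-C1 turned out 0.18 Å too long.

The motion across the top comes next. C4-O8 makes up 79% of the stretching of the two breaking bonds in the imaginary mode, and N9-C1 makes up 21% of the stretching of the two breaking bonds in the imaginary mode.

One question is left, and it needs a scale. Charges are IAO charges and bond orders are Wiberg bond orders in the IAO basis, at B3LYP-D3(BJ)/def2-SVP. How far has each bond come? The computed structure holds C4-O8 with a bond order of 0.08 at the transition state and N9-C1 with a bond order of 0.62. C4-O8 has covered 92% of the way to its product bond order, and N9-C1 has covered 48% of the way to its product bond order. On average the two breaking bonds stand at 70% of their change in bond order. The blind forecast that the transition state would be late holds: the transition state is late. This step's reaction energy is better taken from ωB97M-V/def2-TZVP, which on the same geometries gives +49.2 kcal/mol.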